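What could the forecaster see, and what not? It saw the drawn structures and the two bonds that change, and it saw no number of the calculation. The step as drawn is `O(C(=O)c1c[n:6]c2n(ncc2c1NC1CCOCC1)C)CC.[CH3:4][Br:3]>>C1C(CCOC1)Nc1c2c([n+:6]([CH3:4])cc1C(=O)OCC)n(nc2)C.[Br-:3]`. The step is a substitution of halide by a pyridine-type nitrogen. In the substrate N6 is a ring nitrogen bonded to two ring carbons; in the product it also bears C4 and a formal positive charge. N6-C4 forms, C4-Br3 breaks, and bromine departs as bromide. Two neutral reactants give a cation and an anion.

What has to be known before a height can be named? How much electron density can N6 offer, and what stands near it? The forecaster reasoned that the amino group para to N6 would push density onto that nitrogen. It thought that the fused pyrazole would add some further donation. It expected the ester group meta to N6 to act weakly. It judged that the ring-fusion carbon and the pyrazole methyl group would impose a moderate penalty on the attack. The forecaster concluded that donation would slightly outweigh that penalty. And the two bonds? The forecaster reasoned that charge separation would need substantial progress, so it expected a strongly stretched C4-Br3 and a fairly advanced N6-C4. From all this the forecaster guessed one barrier and one length for each changing bond at the saddle point.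

How high is the step? For that height, energies are gas-phase electronic energy, measured from the isolated molecules, where nothing else is named. The source of both geometries and energies is OrbMol v2, which is a neural network potential. The calculation returns a barrier of 28.4 kcal/mol. The blind forecast of 21.0 kcal/mol for the barrier ended up 7.4 kcal/mol too low. The barrier is that of a single starting conformer.

How far have the bonds changed at the saddle point? GFN2-xTB yielded the Wiberg bond orders and the charges. The optimised structure there has an N6-C4 bond order of 0.40 at the saddle point and a C4-Br3 bond order of 0.54.

Each length needs a reference. Take N6-C4: the product has N6-C4 measuring 1.46 Å at the end of the path. The saddle point shows an N6-C4 distance of 1.92 Å at the saddle. The guess of 2.03 Å for N6-C4 turned out 0.11 Å too long. Now C4-Br3: the reactant has C4-Br3 measuring 1.94 Å at the reactant end. The saddle point has C4-Br3 at 2.50 Å in the transition state. The guess of 2.47 Å for C4-Br3 ended up 0.03 Å too short. The potential stands in for ωB97M-V/def2-TZVPD.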